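`C[C:7]#[N:1].C[CH:2](N)[CH2:3][NH2:5]`

The ring of atoms in which the bonds change has six members at the saddle point: C7, N1, H5, N5, C3 and C2, in that order around it. The step as drawn is `C[C:7]#[N:1].C[CH:2](N)[CH2:3][NH2:5]>>C/[C:7](=[N:1]/[H])[CH:2](C)N.[NH:5]=[CH2:3]`.

What happens in this ring? Read from the structures, the carbon C2 of the diamine bonds to the carbon of the cyano group: C2-C7 forms. The hydrogen H5 passes from one nitrogen to the other: N5-H5 breaks and H5-N1 forms. C2-C3 breaks as well. C3-N5 rises to a double bond, and C7-N1 goes from a triple to a double bond. Two molecules enter and two leave.

Where do the structures come from? The saddle point and the minima on both sides were optimised at B3LYP-D3(BJ)/def2-SVP, and every other level named here is a single point on those structures.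

How high is the barrier at the level of the structures, and how large is the reaction energy? Energies are given in electronic energy at B3LYP-D3(BJ)/def2-SVP in the gas phase, unless something else is named, and a barrier is counted from the separated molecules. The calculation finds a barrier in electronic energy above the separated molecules at B3LYP-D3(BJ)/def2-SVP in the gas phase that comes to 73.4 kcal/mol. Beside it stands a reaction energy of 14.3 kcal/mol in electronic energy between the separate, relaxed molecules of the two sides at B3LYP-D3(BJ)/def2-SVP in the gas phase.

The next level is B3LYP/def2-SVP. What barrier does it give on those structures? Its single point yields a barrier in electronic energy above the separated molecules at B3LYP/def2-SVP//B3LYP-D3(BJ)/def2-SVP in the gas phase that comes to 80.9 kcal/mol. For the step as a whole it gives a reaction energy of 15.5 kcal/mol in electronic energy between the separate, relaxed molecules of the two sides at B3LYP/def2-SVP//B3LYP-D3(BJ)/def2-SVP in the gas phase. Set against B3LYP-D3(BJ)/def2-SVP, B3LYP/def2-SVP//B3LYP-D3(BJ)/def2-SVP raises the barrier, counted from the separated molecules, by 7.5 kcal/mol, both in electronic energy in the gas phase.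

Then comes M06-2X/def2-TZVP, a second single point on the structures. What does it make of the saddle point and of the two sides? Here the calculation arrives at a barrier in electronic energy above the separated molecules at M06-2X/def2-TZVP//B3LYP-D3(BJ)/def2-SVP in the gas phase that comes to 86.8 kcal/mol. For the reaction it returns a reaction energy of 18.4 kcal/mol in electronic energy between the separate, relaxed molecules of the two sides at M06-2X/def2-TZVP//B3LYP-D3(BJ)/def2-SVP in the gas phase. Set against B3LYP-D3(BJ)/def2-SVP, M06-2X/def2-TZVP//B3LYP-D3(BJ)/def2-SVP raises the barrier, counted from the separated molecules, by 13.4 kcal/mol, both in electronic energy in the gas phase.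

One level remains, ωB97M-V/def2-TZVP, a third single point. What are its two energies for this step? Its result for the saddle point is a barrier in electronic energy above the separated molecules at ωB97M-V/def2-TZVP//B3LYP-D3(BJ)/def2-SVP in the gas phase that comes to 87.7 kcal/mol. Next to that stands a reaction energy of 16.7 kcal/mol in electronic energy between the separate, relaxed molecules of the two sides at ωB97M-V/def2-TZVP//B3LYP-D3(BJ)/def2-SVP in the gas phase. Set against B3LYP-D3(BJ)/def2-SVP, ωB97M-V/def2-TZVP//B3LYP-D3(BJ)/def2-SVP raises the barrier, counted from the separated molecules, by 14.3 kcal/mol, both in electronic energy in the gas phase.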